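Let us start with what is drawn. The ylide `Fc1ccc([C:4]#[N+:7][CH2-:8])cc1` has three reacting atoms in a row: C4, which carries the fluorophenyl ring, then N7 with its formal positive charge, then C8, a methylene end with a formal negative charge. The alkyne `FC(F)(F)[C:2]#[CH:9]` has two reacting atoms: C2, which carries the trifluoromethyl group, and C9, which carries only a hydrogen. Each partner has one substituted carbon and one carbon without a substituent, and that gives us a fork.

On the substituted carbon at unsubstituted carbon path we draw `Fc1ccc([C:4]#[N+:7][CH2-:8])cc1.FC(F)(F)[C:2]#[CH:9]>>Fc1ccc([C:4]2=[N:7][CH2:8][C:2](C(F)(F)F)=[CH:9]2)cc1`. There C4-C9 forms and C8-C2 forms, and the product `Fc1ccc(C2=NCC(C(F)(F)F)=C2)cc1` is a five-membered ring. On the substituted carbon at substituted carbon path we draw `Fc1ccc([C:4]#[N+:7][CH2-:8])cc1.FC(F)(F)[C:2]#[CH:9]>>Fc1ccc([C:4]2=[N:7][CH2:8][CH:9]=[C:2]2C(F)(F)F)cc1`. There C4-C2 forms and C8-C9 forms, and the ring `Fc1ccc(C2=NCC=C2C(F)(F)F)cc1` has the aryl and trifluoromethyl groups on neighbouring carbons.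

What would one say from the drawings alone? The forecaster reasoned, probably mistakenly, that the methylene end C8 would be the nucleophilic terminus of the ylide; in nitrile ylides of this kind that terminus is usually the aryl-bearing carbon, here C4. It reasoned that the trifluoromethyl group should polarise the triple bond and make C9 the electrophilic carbon. Attack at C9 would put the developing negative charge on C2, where the trifluoromethyl group was expected to stabilise it. The forecaster thought that the meeting of the two substituted carbons would count against this pairing, but it expected that bond to be still long at the transition state. For the other pairing, the forecaster argued that C8 would have to attack the carbon that the polarisation disfavours. The forecaster expected that the substituted carbon at substituted carbon path would have the lower barrier.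

We need a convention for the energies: unless something else is named, an energy here is an electronic energy at ωB97M-V/def2-TZVP on geometries from B3LYP-D3(BJ)/def2-SVP in the gas phase, and a barrier is counted from the separated molecules. As to the two barriers, the blind forecast that the substituted carbon at substituted carbon path would have the lower barrier does not hold: the barrier in electronic energy above the separated molecules at ωB97M-V/def2-TZVP//B3LYP-D3(BJ)/def2-SVP in the gas phase on the substituted carbon at unsubstituted carbon path, 1.9 kcal/mol, and that on the substituted carbon at substituted carbon path, 1.2 kcal/mol, are about the same. In the calculation, the barrier in electronic energy above the separated molecules at ωB97M-V/def2-TZVP//B3LYP-D3(BJ)/def2-SVP in the gas phase of the substituted carbon at substituted carbon path and that of the substituted carbon at unsubstituted carbon path lie 0.7 kcal/mol apart, which counts as about the same. We write under the fork that the substituted carbon at substituted carbon path and the substituted carbon at unsubstituted carbon path lie too close to name a winner.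

Now we look at the two saddle points themselves, and one definition comes along: by bond order is meant the Wiberg bond order in the IAO basis, at B3LYP-D3(BJ)/def2-SVP. Starting with the substituted carbon at unsubstituted carbon path, C4-C9 has made 16% of its change in bond order at the transition state of the substituted carbon at unsubstituted carbon path, and C8-C2 has made 15% of its change in bond order. The computed bond orders say that at the transition state of the substituted carbon at unsubstituted carbon path, C4-C9 and C8-C2 are about equally far along. Turning to the substituted carbon at substituted carbon path, C4-C2 has made 15% of its change in bond order at the transition state of the substituted carbon at substituted carbon path, and C8-C9 has made 17% of its change in bond order. Here too we can write that at the transition state of the substituted carbon at substituted carbon path, C8-C9 and C4-C2 are about equally far along. Side by side, the two paths are about the same in the mean share of their change in bond order that the two forming bonds have made and the synchronicity, all at the transition state. As to position along the way, the transition state is early in both paths.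

What lies on the product side? For the two rings, the reaction energy in electronic energy between the separate, relaxed molecules of the two sides at ωB97M-V/def2-TZVP//B3LYP-D3(BJ)/def2-SVP in the gas phase on the substituted carbon at unsubstituted carbon path, -103.3 kcal/mol, is lower than that on the substituted carbon at substituted carbon path, -101.3 kcal/mol. Finally we go to the level of the geometries, where the barrier in electronic energy above the separated molecules at B3LYP-D3(BJ)/def2-SVP in the gas phase on the substituted carbon at unsubstituted carbon path, -1.2 kcal/mol, is higher than that on the substituted carbon at substituted carbon path, -2.5 kcal/mol.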